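A propenyl group and an oxygen sit on the same nitrogen, and a chemist starts reading this reaction from there: `C/C=[CH:1]\[N+:4](=C\N)[O-:2]>>C/C=[CH:1]\[O:2]/[N:4]=C\N`. Sorted by what happens to the bonds, this step stands with steps that start from one molecule, from a public data set, recomputed alike, in which likewise a carbon-oxygen bond forms and a carbon-nitrogen bond breaks. The sorting looks at the changing bonds and at which of them share an atom, at nothing beyond in the molecule; the members hold up to 10 non-hydrogen atoms. The starting material is a nitrone with an alkenyl group on its nitrogen. N4 carries a formal positive charge and is joined to three atoms: O2, which carries the formal negative charge and has no other partner; C1, the attached end of the propenyl group; and a carbon held by a double bond. That carbon bears one hydrogen and an amino group. C1 bears one hydrogen and is double-bonded to a carbon that carries the methyl group. Two bonds change, and both end at C1. C1-O2 forms and C1-N4 breaks in the same step. The product is an open chain with a new carbon-oxygen bond: O2 now bears C1 and N4, N4 now bears only O2 and its double-bonded carbon, and the formal charges are gone. Electronic energies in the gas phase, barriers from the minimum at the reactant end of the path; both levels on geometries from B3LYP-D3(BJ)/def2-SVP. From B3LYP-D3(BJ)/def2-SVP to ωB97M-V/def2-TZVP this step's barrier goes from 50.7 kcal/mol to 51.0 kcal/mol: by +0.3 kcal/mol. Over 145 steps of the class, computed alike, that change has a median of +0.6 kcal/mol; its middle eight tenths run from -2.4 kcal/mol to +2.8 kcal/mol: this step lies inside that span. Here the allowance outweighs the class's median move, +0.6 kcal/mol; for a next step of this class computed alike, add the class's median to its barrier at B3LYP-D3(BJ)/def2-SVP and allow 3.0 kcal/mol either way for the barrier at ωB97M-V/def2-TZVP: in the class itself that held for eight of ten or more of the steps. Left as it stands, this step's 50.7 kcal/mol at B3LYP-D3(BJ)/def2-SVP lies 0.3 kcal/mol from its barrier at ωB97M-V/def2-TZVP; the sum with the median, 51.3 kcal/mol, is 0.3 kcal/mol off, within the allowance. This step is one of the 145 steps counted.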